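`Cl[C:4]#[N+:9][O-:6].O=C1C=CC(=O)[CH:3]=[C:1]1F`

On seeing the two structures, the forecaster thought of a cycloaddition in which a three-atom unit adds across a carbon-carbon double bond. The drawn structures allow that much to be read directly. One molecule is a linear chain of chlorine, carbon, nitrogen and oxygen, with a formal positive charge on N9 and a formal negative charge on O6. The other is a six-membered ring with two carbonyl groups, in which C1 bears a fluorine and C3 a hydrogen. In the product C4-C3 is a new bond and O6-C1 is a new bond, so a second ring is joined to the six-membered one along C3-C1. For the names used below, partner A is `[O-:6][N+:9]#[C:4]Cl`, which bears C4, O6 and N9, and partner B is `O=C1C=CC(=O)[C:1](F)=[CH:3]1`, which bears C1 and C3.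

The forecaster reasoned that each carbon of the attacked double bond stands next to one carbonyl group and one position further from the other. It reasoned that the ring should therefore accept electron density readily, and that the main orbital interaction would be donation from the three-atom unit into the ring's empty orbital. The carbon end of that unit was mistakenly thought to be its nucleophilic end (in a nitrile oxide such as this, that is the oxygen), so the carbon-carbon contact was expected to be the shorter of the two forming distances. On the same mistaken premise, the oxygen was expected to be the poorer nucleophile, and its contact with the fluorine-bearing carbon should then stay longer. The forecaster argued that the chlorine would take away some reactivity, but that the ring should be reactive enough to keep the barrier from growing large. The forecaster also reasoned that the exchange of two pi bonds for two sigma bonds should release much energy, so that the transition state should come early.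

The geometry comes first. At the saddle point the reacting atoms C4, N9, O6, C1 and C3 form a ring of five atoms, and the optimised structure has a single imaginary frequency of 371i cm-1. The carbon-carbon contact shows a C4-C3 distance of 2.22 Å at the transition state, against a C4-C3 distance of 1.51 Å at the product end of the path. On this distance, the blind forecast of 2.15 Å for C4-C3 at the transition state came out 0.07 Å too short, which counts as a hit. The oxygen end of partner A stands at an O6-C1 distance of 2.37 Å, to be set against an O6-C1 distance of 1.42 Å at the product end of the path. The blind forecast of 2.40 Å for O6-C1 at the transition state came out 0.03 Å too long, which counts as a hit.

The next question is what this approach costs. As a convention, barriers are counted from the separated molecules; unless something else is named they are given in enthalpy, in the gas phase, at ωB97M-V/def2-TZVP//B3LYP-D3(BJ)/def2-SVP. Bending partner A takes 14.2 kcal/mol of electronic energy to distort partner A into its transition-state shape at B3LYP-D3(BJ)/def2-SVP in the gas phase. The ring needs 3.7 kcal/mol of electronic energy to distort partner B into its transition-state shape at B3LYP-D3(BJ)/def2-SVP in the gas phase. Against these stands an electronic interaction energy of -16.1 kcal/mol between the two distorted partners at the transition state at B3LYP-D3(BJ)/def2-SVP in the gas phase. The frontier orbitals give a measure of the direction of donation: the gap from the HOMO of partner A to the LUMO of partner B at B3LYP-D3(BJ)/def2-SVP, 3.3 eV, is smaller than the gap from the HOMO of partner B to the LUMO of partner A at B3LYP-D3(BJ)/def2-SVP, 7.4 eV. With a change of functional and basis set on the fixed geometry, the calculation finds an 8.0 kcal/mol barrier in enthalpy above the separated molecules at B3LYP/6-31G(d)//B3LYP-D3(BJ)/def2-SVP in the gas phase. Another functional returns a 9.5 kcal/mol barrier in enthalpy above the separated molecules at ωB97X-D/def2-TZVP//B3LYP-D3(BJ)/def2-SVP in the gas phase. The reference value is a 6.6 kcal/mol barrier in enthalpy above the separated molecules at ωB97M-V/def2-TZVP//B3LYP-D3(BJ)/def2-SVP in the gas phase. For the height of the climb, the blind forecast of 11.0 kcal/mol for the barrier in enthalpy above the separated molecules at ωB97M-V/def2-TZVP//B3LYP-D3(BJ)/def2-SVP in the gas phase came out 4.4 kcal/mol too high.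

What remains is how far along the path the saddle point lies. The step as a whole has a reaction energy in enthalpy between the separate, relaxed molecules of the two sides at ωB97M-V/def2-TZVP//B3LYP-D3(BJ)/def2-SVP in the gas phase that comes to -55.3 kcal/mol. For the electronic measures, charges are IAO charges and bond orders are Wiberg bond orders in the IAO basis, at B3LYP-D3(BJ)/def2-SVP. In these terms C4-C3 has made 27% of its change in bond order at the transition state, and O6-C1 has made 17% of its change in bond order. Over both contacts, the two forming bonds have made 22% of their change in bond order on average. Within the ring of reacting atoms the computed values include a bond order of 2.05 for C4-N9 and a bond order of 1.50 for C3-C1. Regarding the position of the saddle point, the blind forecast that the transition state would be early holds: this is an early transition state.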